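In `COc1ccc([CH:8]=[N+:5]=[N-:3])cc1.C[C:9]#[C:2]Br>>COc1ccc([C@@H:8]2[N:5]=[N:3][C:2](Br)=[C:9]2C)cc1`, the bonds to be made are C8-C9 and N3-C2, and the bonds whose drawn order changes are C8-N5 and C9-C2. The step drawn here, read from left to right, is a 1,3-dipolar cycloaddition of a diazo compound to an alkyne. The diazo compound `COc1ccc([CH:8]=[N+:5]=[N-:3])cc1` carries a chain of three atoms, C8, N5 and N3, with a formal positive charge on the inner nitrogen N5 and a formal negative charge on the terminal nitrogen N3. Its carbon end, C8, bears one hydrogen and a benzene ring, and that ring has a methoxy group at the position para to C8. The alkyne `C[C:9]#[C:2]Br` has different groups at the two ends of its triple bond: C9 bears a methyl group and C2 bears a bromine atom. The drawn product pairs the ends of the two molecules in one way. The carbon end of the diazo chain joins the methyl-bearing alkyne carbon, so C8-C9 forms, and the terminal nitrogen joins the bromine-bearing alkyne carbon, so N3-C2 forms. In the same step, C8-N5 drops to a single bond and C9-C2 drops to a double bond, while N5-N3 is drawn as a double bond on both sides of the arrow. What is new in `COc1ccc([C@@H:8]2[N:5]=[N:3][C:2](Br)=[C:9]2C)cc1` is a five-membered ring of C8, N5, N3, C2 and C9, drawn without formal charges. Its C8 is a saturated carbon with a defined configuration, bearing hydrogen and the methoxy-substituted benzene ring, and its C2 and C9 still bear bromine and the methyl group.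

Counted from the separated molecules: electronic energies, gas phase, geometries from B3LYP-D3(BJ)/def2-SVP throughout. -2.3 kcal/mol: by so much this step's barrier moves from M06-2X/def2-TZVP, 18.6 kcal/mol, to ωB97M-V/def2-TZVP, 16.3 kcal/mol. The class's own record, 226 steps computed alike: a median move of -1.9 kcal/mol, eight of ten from -2.4 kcal/mol to -1.4 kcal/mol: this step lies inside that span. Add the class's median to a barrier at M06-2X/def2-TZVP: in eight of ten or more of these steps the sum lay within 0.5 kcal/mol of the barrier at ωB97M-V/def2-TZVP; on a next step of the class allow for as much. Tried on this step: 16.7 kcal/mol expected, 16.3 kcal/mol found at ωB97M-V/def2-TZVP: off by 0.4 kcal/mol, inside the allowance.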